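The drawing `CO[C:4](N)([C-:3]=[NH2+:7])[C:9](N)=O>>CO/[C:4](N)=[C:3](/[C:9](N)=O)[NH2:7]` puts a methoxy group, an amino group and a primary amide group on one carbon, C4, with C3 next to it. In this step, as in every member of its class, a carbon-carbon bond forms, a carbon-carbon bond breaks, a carbon-carbon single bond becomes a double bond and a carbon-nitrogen double bond becomes a single bond; the members are steps that start from one molecule, all from a public data set and recomputed here. For the class it counts which bonds change and which of them share an atom, nothing else in the molecule; no member has more than 9 non-hydrogen atoms.

The reactant is one open-chain molecule. C4 is saturated, with four single bonds: to the methoxy oxygen, to the amino nitrogen, to C3 and to C9, the carbonyl carbon of the amide. C9 bears the carbonyl oxygen and an amino group besides its link to C4. C3 has two neighbours, C4 and N7, and no hydrogen, and it bears a formal negative charge. N7 is joined to C3 by a double bond and bears two hydrogens and a formal positive charge, so the molecule is neutral overall.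

C9-C4 breaks and C3-C9 forms. C3-N7 drops to a single bond and C3-C4 rises to a double bond. At the saddle point C3, C4 and C9 form a three-membered ring, with N7 outside it. In the product, C3 bears the amide group and N7, now an amino group, while C4 bears the methoxy and amino groups on the new double bond; neither formal charge remains.

The two barriers are taken from the minimum at the reactant end of the path; one level serves throughout, B3LYP-D3(BJ)/def2-SVP, for geometries and harmonic frequencies too; free energies are for an ideal gas at 1 atm, 298.15 K; in this class one molecule passes through the saddle point. To the electronic barrier are added the changes in zero-point energy and thermal enthalpy and the entropy term, which is minus the temperature times the change in entropy. This step's barrier: 21.5 kcal/mol in electronic energy, 20.7 kcal/mol in free energy; the correction is -0.8 kcal/mol. -1.3 kcal/mol is the median correction over 114 of the class's steps, and -2.2 kcal/mol to -0.5 kcal/mol holds four in five of them; the step told here lies inside that range. Taking 1.3 kcal/mol off the electronic barrier of each of these steps gave the one in free energy to within 0.9 kcal/mol in at least four cases in five: the margin to keep. What the median correction gives here, 20.2 kcal/mol, misses the computed 20.7 kcal/mol by 0.5 kcal/mol: inside the margin.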